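The azide `[N-]=[N+]=Nc1ccc(F)cc1` carries its chain of three nitrogen atoms on a benzene ring that has a fluorine atom opposite the point of attachment. With labels it reads `Fc1ccc([N:2]=[N+:7]=[N-:9])cc1`: N2 is the nitrogen bonded to the aryl carbon, N7 is the central atom with the formal positive charge, and N9 is the terminal atom with the formal negative charge. The other molecule, `CC1=CC1`, is a ring of three carbon atoms that holds one double bond. In `C[C:5]1=[CH:8]C1` the two alkene carbons differ in what they bear. C5 has a methyl group, C8 has a hydrogen atom, and both are joined to the same ring methylene group.

The product `C[C@:5]12C[C@H:8]1[N:9]=[N:7][N:2]2c1ccc(F)cc1` shows what has to happen. N2-C5 forms and N9-C8 forms, so the aryl-bearing nitrogen ends on the methyl-bearing carbon and the terminal nitrogen on the carbon with the hydrogen atom. C5-C8 drops to a single bond and stays as the edge shared by the small carbon ring and the new ring. N2-N7 drops to a single bond as well. The reacting atoms N2, N7, N9, C8 and C5 form a ring of five atoms at the transition state.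

Three things are open. How high is the barrier? Where on the path does the transition state lie? How long are the two new bonds there, and what are their bond orders?

Two conventions come in here: barriers are counted from the complex of the two partners; unless something else is named they are given in electronic energy, in the gas phase, at B3LYP-D3(BJ)/def2-SVP, and bond orders are Wiberg bond orders in the IAO basis.

The place to look at is the top of the profile, and in particular the two gaps between nitrogen and carbon. According to the calculation, 30% into the stretch of the path in which the bonds change, the electronic energy at B3LYP-D3(BJ)/def2-SVP in the gas phase stands at 15.4 kcal/mol above the complex of the two partners; N2-C5 is 2.30 Å long (bond order 0.22), N9-C8 is 2.19 Å long (0.29). On the position of this point, judged by how far the bond changes have come, the transition state is early. The climb itself comes out as a 15.4 kcal/mol barrier in electronic energy above the complex of the two partners at B3LYP-D3(BJ)/def2-SVP in the gas phase. On the same geometries, the second method yields a 19.4 kcal/mol barrier in electronic energy above the complex of the two partners at ωB97M-V/def2-TZVP//B3LYP-D3(BJ)/def2-SVP in the gas phase.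

How many stages does the passage have? The computed profile settles this: the path has a single stage.

What remains is the product end, where the two contacts can be read as bonds of the new ring and the energy can be set against the starting complex. In the computed path, 99% into the stretch of the path in which the bonds change, the electronic energy at B3LYP-D3(BJ)/def2-SVP in the gas phase stands at 35.4 kcal/mol below the complex of the two partners; N2-C5 is 1.55 Å long (bond order 0.92), N9-C8 is 1.47 Å long (1.01).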